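To the forecaster the first thing in view was a six-membered ring holding sulfur, with one saturated carbon next to the sulfur. The step, with labels on the reacting atoms, is drawn as `Clc1ccccc1[C:9]1=[CH:5][CH:3]=[CH:2][CH2:1][S:6]1>>Clc1ccccc1[C:9](/[CH:5]=[CH:3]\[CH:2]=[CH2:1])=[S:6]`. The step drawn here, read from left to right, is a six-electron ring opening of a 2H-thiopyran, in which the bond from sulfur to the saturated ring carbon breaks, to an open-chain thiocarbonyl compound with a cis middle double bond. In the drawn ring, S6 is bonded to the methylene carbon C1 and to C9, and C9 carries the ortho-chlorophenyl group. The carbon chain C1, C2, C3, C5, C9 completes the ring, and its double bonds lie at C2-C3 and C5-C9. S6-C1 breaks. In the open chain as drawn, S6-C9 rises to a double bond, C1-C2 rises to a double bond and C3-C5 rises to a double bond, while C2-C3 drops to a single bond and C5-C9 drops to a single bond. C1 becomes a methylene end.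

The forecaster reasoned that the closed ring kept a normal carbon-sulfur single bond and a conjugated diene. It reasoned that the carbon-sulfur double bond of the open form was weak and poorly stabilized. The forecaster thought that the extra conjugation of the open form would count for little, because the ortho chlorine would twist the aryl ring. The forecaster concluded that the step should be clearly uphill. It inferred that the transition state should resemble the open product and should be late. It expected S6-C1 to be long at that point, somewhere between a normal single bond and full separation. The forecaster argued that the cost of the uphill step would have to be paid before any stabilization set in. It expected only a slight lowering of the barrier from conjugation of the aryl group with the incipient thiocarbonyl group.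

The calculation takes up the breaking bond: the optimised structures have S6-C1 measuring 1.83 Å at the reactant end of the path and S6-C1 measuring 2.62 Å at the transition state. The forecast of 2.30 Å for S6-C1 is 0.32 Å shorter than the calculated value.

The next question concerns the bonds of the ring themselves, and here bond orders are Wiberg bond orders in the IAO basis and charges are IAO charges, at B3LYP-D3(BJ)/def2-SVP. Among the bonds drawn double in the open chain, the saddle point has S6-C9 with a bond order of 1.52 at the transition state, C1-C2 with a bond order of 1.58 and C3-C5 with a bond order of 1.48. Among those drawn single in the open chain stand C2-C3 with a bond order of 1.32 and C5-C9 with a bond order of 1.31. The breaking bond itself appears as S6-C1 with a bond order of 0.30, and S6-C1 has covered 75% of the way to its product bond order. The blind forecast that the transition state would be late holds: this is a late transition state. As for the course of the step, the path runs in one stage.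

The two atoms of the breaking bond can also be followed by their charges. At the sulfur end the calculation has S6 with a charge of 0.16 e at the reactant end of the path and S6 with a charge of -0.05 e at the transition state. The methylene end appears as C1 with a charge of -0.32 e at the reactant end of the path and C1 with a charge of -0.21 e at the transition state.

The energies remain. Unless something else is named, barriers are counted from the reactant at its lowest located minimum and given in electronic energy, in the gas phase, at ωB97M-V/def2-TZVP//B3LYP-D3(BJ)/def2-SVP. Between the two sides of the step the calculation places a reaction energy of 19.3 kcal/mol in electronic energy between the reactant and the product, each at its lowest located minimum at ωB97M-V/def2-TZVP//B3LYP-D3(BJ)/def2-SVP in the gas phase. The surrounding medium enters next. At B3LYP-D3(BJ)/def2-SVP, in electronic energy, a conductor-like polarizable continuum model of acetonitrile in place of the gas phase moves the barrier, counted from the reactant at its lowest located minimum, by 0.4 kcal/mol: the two values count as about the same. At B3LYP-D3(BJ)/def2-SVP, in electronic energy, the SMD (solvation model based on density) continuum model of toluene in place of the gas phase moves the barrier, counted from the reactant at its lowest located minimum, by 0.1 kcal/mol: the two values count as about the same. The height of the barrier comes from a comparison of methods: one set of structures, the saddle point and the minima on both sides as optimised at B3LYP-D3(BJ)/def2-SVP, gives a barrier in electronic energy above the reactant at its lowest located minimum in the gas phase of 26.1 kcal/mol at B3LYP-D3(BJ)/def2-SVP, 32.5 kcal/mol at M06-2X/def2-TZVP, 30.7 kcal/mol at PBE0-D3(BJ)/def2-SVP, 31.6 kcal/mol at PBE0-D3(BJ)/def2-TZVP and 33.2 kcal/mol at ωB97M-V/def2-TZVP. The blind forecast of 34.0 kcal/mol for the barrier in electronic energy above the reactant at its lowest located minimum at ωB97M-V/def2-TZVP//B3LYP-D3(BJ)/def2-SVP in the gas phase lies 0.8 kcal/mol over the calculated value and counts as a hit.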